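Groups on the reacting atoms, straight off the drawing in `COc1ccc([C:9]([N-:3][N+:7]#[C:2]C)=[O:4])cc1>>COc1ccc(-[c:9]2[n:3][n:7][c:2](C)[o:4]2)cc1`: C2 carries a methyl group, and C9 carries a para-methoxyphenyl group. The step drawn here, read from left to right, is a ring closure of an N-acyl nitrile imine to a 1,3,4-oxadiazole.

Reactant, slowly. The reacting atoms form an open chain, C2, N7, N3, C9, O4, with C2 and O4 at its two ends and no bond between those two. C2 has two neighbours, its methyl carbon and N7, and the link to N7 is drawn as a triple bond. N7 bears the formal plus charge and has C2 and N3 as neighbours. N3 bears the formal minus charge and is singly bonded to N7 and to C9. Neither nitrogen carries a hydrogen. C9 is the carbonyl carbon: a double bond to O4, a single bond to N3, a single bond to the benzene ring. O4 has C9 as its one neighbour. The methoxy group stands on the benzene ring, para to the ring carbon that holds C9. The two formal charges cancel, so the molecule is neutral overall.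

Now the changes. C2-O4 is the one new bond, and nothing on the drawing breaks. C2-N7 drops from a triple to a double bond. C9-O4 drops to a single bond. N3-C9 rises to a double bond.

New in the product: a five-membered ring of two carbons, two nitrogens and one oxygen, with no formal charge left on either nitrogen. O4 now bears two carbons, C2 and C9. C2 keeps its methyl group and C9 keeps its para-methoxyphenyl group, now as substituents on the ring.

Counted from the reactant at its lowest located minimum; in this class one molecule passes through the saddle point; all at B3LYP-D3(BJ)/def2-SVP in the gas phase, the geometries and harmonic frequencies too. Added here is the change in zero-point energy, the energy that a molecule's vibrations keep even at absolute zero. The barrier goes from 6.9 kcal/mol in electronic energy to 6.4 kcal/mol with zero-point energy: by -0.5 kcal/mol. 97 reactions counted for the class: a median correction of -0.4 kcal/mol, four in five between -0.5 kcal/mol and -0.3 kcal/mol. What to try on a further reaction of the class: take off 0.4 kcal/mol, allow a margin of 0.1 kcal/mol; at least four cases in five stayed inside that. 6.9 kcal/mol less 0.4 kcal/mol leaves 6.5 kcal/mol; computed: 6.4 kcal/mol; the gap, 0.1 kcal/mol, lies inside the margin.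

How often such an estimate holds was counted on some computed cases of the class; for further cases it may hold less often.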